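`C[C:8](=[C:4](N)N)/[C:6](C)=[CH:1]\C`

Two amino groups sit on C4, one end of the chain of four carbons C4, C8, C6 and C1 in `C[C:8](=[C:4](N)N)/[C:6](C)=[CH:1]\C`. C8 and C6 each carry a methyl group, and C1, at the other end, carries one hydrogen and a methyl group. The double bonds lie at C4-C8 and C6-C1, with the single bond C8-C6 between them: the molecule is a conjugated diene, and it holds no ring. Both nitrogen atoms are bonded to C4 alone.

The step as drawn is `C[C:8](=[C:4](N)N)/[C:6](C)=[CH:1]\C>>C[C:8]1=[C:6](C)[CH:1](C)[C:4]1(N)N`.

What changes in this step is this: a carbon-carbon bond forms, a carbon-carbon single bond becomes a double bond and two carbon-carbon double bonds become single bonds; the class of this step holds steps that start from one molecule, taken from a public data set and computed anew, that share one pattern of such changes with it. For the class it counts which bonds change and which of them share an atom, nothing else in the molecule; no member has more than 10 non-hydrogen atoms.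

Which bonds change, and between which atoms? The two ends of the chain are joined: C4-C1 forms as a new single bond. C4-C8 drops to a single bond, C8-C6 rises to a double bond, and C6-C1 drops to a single bond.

How many atoms does the change involve at the saddle point? The reacting atoms C4, C8, C6 and C1 form a ring of four atoms there.

What is new in `C[C:6]1=[C:8](C)[C:4](N)(N)[CH:1]1C`? It is a cyclobutene, with a four-membered ring of carbon atoms. C4 is now a saturated ring carbon bearing its two amino groups, and C1 a saturated ring carbon bearing its hydrogen and its methyl group.

Gas phase, electronic energies, barriers from the minimum at the reactant end of the path; the geometries come from B3LYP-D3(BJ)/def2-SVP.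

This step's barrier reads 46.8 kcal/mol at M06-2X/def2-TZVP and 45.1 kcal/mol at ωB97M-V/def2-TZVP, a move by -1.7 kcal/mol. The 388 steps of its class computed alike show -1.5 kcal/mol in the median for that change, eight of ten between -1.9 kcal/mol and -1.1 kcal/mol: this step lies inside that span. For a next step of this class computed alike, add the class's median to its barrier at M06-2X/def2-TZVP and allow 0.4 kcal/mol either way for the barrier at ωB97M-V/def2-TZVP: in the class itself that held for eight of ten or more of the steps. On this step itself the barrier at M06-2X/def2-TZVP lies 1.7 kcal/mol from the one at ωB97M-V/def2-TZVP; the median added brings it to 45.3 kcal/mol, 0.2 kcal/mol away: within the allowance. The 388 steps counted include this step.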